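A: The forecaster could see the structures, the bonds that change, the level and the medium; it could see no number of the calculation.

B: Then put the structures down.

A: The step as drawn: `CC(C)[C:7]1=[CH:8][C@:9]2(C)[N:11]=[N:1][C@H:3]1[N:5]=[N:2]2>>CC(C)[c:7]1[cH:3][n:1][n:11][c:9](C)[cH:8]1.[N:5]#[N:2]`

B: Read the cage for me.

A: C9 and C3 are the bridgeheads, and three two-atom bridges link them: C8 and C7, N11 and N1, N2 and N5. C9 carries a methyl group, C3 a hydrogen, and C7 an isopropyl group. The reactant is drawn with double bonds at C8-C7, N1-N11 and N2-N5.

B: What leaves?

A: The N2 and N5 pair leaves as dinitrogen, and N2-N5 rises to a triple bond. C9-N2 and N5-C3 break. The six-membered ring of C3, C7, C8, C9, N11 and N1 remains as the product ring. C9-C8, C9-N11, C3-C7 and C3-N1 are drawn single in the reactant, and each of them joins a bridgehead to that ring.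

B: Name the step.

A: The step drawn here, read from left to right, is a retro-Diels-Alder loss of dinitrogen from the bicyclic adduct of an azine and an alkyne.

B: What did the forecaster make of those structures?

A: The forecaster reasoned that forming dinitrogen and the new ring in one step would deliver an enormous driving force. It expected so strongly exothermic a step to have an early transition state.

B: And the barrier?

A: The forecaster concluded that the barrier should be low, since stabilisation of the product would already be felt at partly broken bonds.

B: Did it tell the two breaking bonds apart?

A: It expected both to be stretched only moderately at the transition state. The methyl group on C9 should help that carbon bear partial positive character, so C9-N2 was expected to be a little the longer of the two.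

B: Now the calculation. Start from the reactant.

A: The optimised cage has C9-N2 at 1.53 Å at the reactant end of the path and N5-C3 at 1.52 Å.

B: Then the transition state, one bond at a time.

A: The calculation has C9-N2 at 1.70 Å at the transition state. The forecast of 2.10 Å for C9-N2 is 0.40 Å longer than the calculated value.

B: And the bond at C3?

A: The same structure has N5-C3 at 1.68 Å. The forecast of 2.02 Å for N5-C3 is 0.34 Å longer than the calculated value.

B: How far has each bond come by then, in bond order?

A: Charges are IAO charges and bond orders are Wiberg bond orders in the IAO basis, at B3LYP-D3(BJ)/def2-SVP. The two breaking bonds stand with C9-N2 with a bond order of 0.69 at the transition state and N5-C3 with a bond order of 0.72.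

B: What about the departing pair and the double bonds of the ring?

A: The departing pair has N2-N5 with a bond order of 2.20. The ring holds N1-N11 with a bond order of 1.82 and C8-C7 with a bond order of 1.71.

B: And the ring bonds at the bridgeheads?

A: At C9 there is C9-N11 with a bond order of 1.02, next to C9-C8 with a bond order of 1.08. At C3 there is C3-N1 with a bond order of 1.04, next to C3-C7 with a bond order of 1.06.

B: Put the breaking bonds on a scale from one end of the path to the other.

A: C9-N2 stands at 23% of its change in bond order, and N5-C3 stands at 22% of its change in bond order. The two breaking bonds have made 23% of their change in bond order on average. The blind forecast that the transition state would be early holds: the saddle point is early.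

B: Do the two bonds part company anywhere along the path?

A: Along the path C9-N2 and N5-C3 change together, and along the path the bonds change in one stage.

B: Now the energies, beginning with the step from end to end.

A: The level is ωB97M-V/def2-TZVP//B3LYP-D3(BJ)/def2-SVP in the gas phase and the energies are given in free energy (low modes after Grimme, 1 M), unless something else is named; a barrier is counted from the minimum at the reactant end of the path. Across the step stands a -67.6 kcal/mol reaction energy in free energy (low modes after Grimme, 1 M) between the minima at the two ends of the path at ωB97M-V/def2-TZVP//B3LYP-D3(BJ)/def2-SVP in the gas phase.

B: Does a continuum medium shift the climb?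

A: Going from the gas phase to the SMD (solvation model based on density) continuum model of toluene at B3LYP-D3(BJ)/def2-SVP, in electronic energy, moves the barrier, counted from the reactant at its lowest located minimum, by 0.2 kcal/mol, which counts as about the same. For the other solvent, going from the gas phase to the SMD (solvation model based on density) continuum model of acetonitrile at B3LYP-D3(BJ)/def2-SVP, in electronic energy, moves the barrier, counted from the reactant at its lowest located minimum, by 0.3 kcal/mol, which counts as about the same.

B: And the barrier itself, level by level?

A: On the geometries optimised at B3LYP-D3(BJ)/def2-SVP, the saddle point's and those of the minima on both sides, the barrier in free energy (low modes after Grimme, 1 M) above the minimum at the reactant end of the path in the gas phase comes to 0.4 kcal/mol at B3LYP-D3(BJ)/def2-SVP, 1.2 kcal/mol at M06-2X/6-31G(d), 1.6 kcal/mol at ωB97X-D/6-311+G(d,p), 1.5 kcal/mol at ωB97X-D/def2-TZVP and 1.3 kcal/mol at ωB97M-V/def2-TZVP. The blind forecast of 13.0 kcal/mol for the barrier in free energy (low modes after Grimme, 1 M) above the minimum at the reactant end of the path at ωB97M-V/def2-TZVP//B3LYP-D3(BJ)/def2-SVP in the gas phase lies 11.7 kcal/mol over the calculated value.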